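Start with what sits on the reacting atoms in `[CH:2]#[N+:6][CH2-:9].CN(C)/[CH:5]=[CH:7]/C#N>>CN(C)[C@H:5]1[CH2:9][N:6]=[CH:2][C@@H:7]1C#N`. When I get a drawing like this, I read the substituents atom by atom. The left-hand molecule, `[CH:2]#[N+:6][CH2-:9]`, has no substituent at all: C2 carries one hydrogen, C9 carries two, and N6 between them carries none. C2 is joined to N6 by a triple bond and N6 to C9 by a single bond, with a formal plus charge on N6 and a formal minus charge on C9. The groups of this reaction come in on the other molecule, `CN(C)/[CH:5]=[CH:7]/C#N`. C5 and C7 are the two carbons of its double bond, and each has one hydrogen. C5 carries a dimethylamino group, attached through its nitrogen, and C7 carries a cyano group, attached through its carbon. The double bond is drawn trans, with those two groups on opposite sides of it.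

The step drawn here, read from left to right, is a 1,3-dipolar cycloaddition of a nitrile ylide to an alkene.

Now the bookkeeping, the way I do it for any ring I plan to make. Two bonds form. C2-C7 is a new bond, from the end carbon that held the triple bond to the carbon with the cyano group. C9-C5 is a new bond, from the methylene end to the carbon with the dimethylamino group. No bond is drawn as breaking. C7-C5 drops to a single bond. N6 and C9 are joined by a single bond on both sides of the arrow. The carbon-nitrogen triple bond of the left-hand molecule appears in the product as a carbon-nitrogen double bond, and the formal charges are gone.

The product is `CN(C)[C@H:5]1[CH2:9][N:6]=[CH:2][C@@H:7]1C#N`, a five-membered ring with one nitrogen in it. Going round from C5, the atoms are C9, N6, C2 and C7, and then C5 again. C5 and C7 stay bonded to each other, so the dimethylamino group and the cyano group end up on neighbouring ring atoms. C9 keeps its two hydrogens and C2 its one. C5 and C7 each hold four different groups in the product, and the drawing gives both a set configuration. The bonds inside the cyano group and the dimethylamino group come through the step as drawn, untouched.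

At B3LYP-D3(BJ)/def2-SVP in the gas phase: electronic energies, counted from the complex of the two partners; a bond's progress is the share made of its change in Wiberg bond order between the path's two ends. The step has a barrier of 17.8 kcal/mol and a reaction energy of -45.0 kcal/mol. The saddle point in numbers: C2-C7 2.34 Å (bond order 0.26) and C9-C5 2.41 Å (bond order 0.29). On the mean the two forming bonds have come 28% of their way at the saddle point; the 166 steps of its class computed alike show a median of 23%, eight of ten between 17% and 27%: this step lies at the upper edge of that span. Of these steps the half with a reaction energy of -61.9 kcal/mol or under has its saddle points at a median of 22%, the other half at 24%: in this class the bonds have come less far at the saddle points of the more downhill steps; this step is of the less downhill half. Beside two other classes computed alike, from the most downhill on, each with its median reaction energy and the median of how far the bonds have come at its saddle points: this step's own class, 166 steps: -61.9 kcal/mol, 23%; 54 steps of the kind a ring closure of an alpha-diazoimine to a 1,2,3-triazole: -22.4 kcal/mol, 20%; 509 steps of the kind a Cope rearrangement: -2.0 kcal/mol, 49%. With the geometries unchanged, a better level, ωB97M-V/def2-TZVP, gives this step a reaction energy of -55.7 kcal/mol. At ωB97M-V/def2-TZVP the median reaction energy for this step's class would be about -70 kcal/mol in place of -61.9 kcal/mol.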